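`C=C/[CH:8]=[N+:5](/C)[O-:3].[CH2:2]=[O:6]`

The group that varies sits on C8: a vinyl group in `C=C/[CH:8]=[N+:5](/C)[O-:3]` and a methyl group in `C/[CH:8]=[N+:5](/C)[O-:3]`. Next to C8 stands N5, which carries a methyl group and the formal positive charge in both reactants. N5 is bonded to O3, which carries the formal negative charge. The partner is the same in both cases, `[CH2:2]=[O:6]`, with C2 and O6 at the two ends of its double bond. The vinyl member is drawn in full as `C=C/[CH:8]=[N+:5](/C)[O-:3].[CH2:2]=[O:6]>>C=C[C@H:8]1[N:5](C)[O:3][CH2:2][O:6]1`, and the methyl member runs the same way. Two bonds form, C8-O6 and O3-C2, and the atoms C8, N5, O3, C2 and O6 close into a ring of five atoms. C8-N5 drops to a single bond, and O6-C2 drops to a single bond. The change stands directly on an atom that gains a bond; O3 and C2 stand at the other new bond, away from the group. What does the exchange of vinyl for methyl do to the barrier? Does the bond at C8 respond at the transition state, or the bond at the other end of the ring? What happens to the charge on O3, and where does each reaction end?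

Throughout, energies are given in electronic energy at ωB97M-V/def2-TZVP//B3LYP-D3(BJ)/def2-SVP in the gas phase, unless something else is named, and a barrier is counted from the separated molecules. In the calculation, going from the vinyl member to the methyl member lowers the barrier in electronic energy above the separated molecules at ωB97M-V/def2-TZVP//B3LYP-D3(BJ)/def2-SVP in the gas phase by 1.6 kcal/mol, from 4.7 kcal/mol to 3.1 kcal/mol. Each member's transition state comes next, and for it charges are IAO charges and bond orders are Wiberg bond orders in the IAO basis, at B3LYP-D3(BJ)/def2-SVP. The question goes to C8-O6, the new bond on the carbon that carries the varied group. Around this bond, the two members are about the same in the C8-O6 distance, the charge on C8, the charge on O6 and the charge on C2, all at the transition state. The other new bond, at the other end of the ring, is O3-C2. O3-C2 at the transition state of the methyl member, 1.81 Å, is longer than that bond at the transition state of the vinyl member, 1.74 Å. Within the vinyl member, C8-O6 at the transition state of the vinyl member, 2.01 Å, is longer than O3-C2, 1.74 Å. Within the methyl member, O3-C2 at the transition state of the methyl member, 1.81 Å, is shorter than C8-O6, 2.01 Å. As for the position on the path, the transition state is central in both members. O3 sits on the bond that differs: the vinyl structure shows O3 with a charge of -0.39 e at the transition state of the vinyl member, and the methyl structure shows O3 with a charge of -0.41 e at the transition state of the methyl member. The products are the rings `C=C[C@@H]1OCON1C` and `C[C@@H]1OCON1C`, and for them the reaction energy in electronic energy between the separate, relaxed molecules of the two sides at ωB97M-V/def2-TZVP//B3LYP-D3(BJ)/def2-SVP in the gas phase for the methyl member, -25.3 kcal/mol, is lower than that for the vinyl member, -21.4 kcal/mol. For comparison, the barrier in electronic energy above the separated molecules at B3LYP-D3(BJ)/def2-SVP in the gas phase for the vinyl member, 5.1 kcal/mol, is higher than that for the methyl member, 1.5 kcal/mol. And the bond lengths at the transition state?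

In this pair the lower barrier in electronic energy above the separated molecules at ωB97M-V/def2-TZVP//B3LYP-D3(BJ)/def2-SVP in the gas phase goes with the longer O3-C2 distance at the transition state.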